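`CC(C)(C)[CH:6]=[N+:7]=[N-:2].N#CC[C:9]#[CH:1]>>CC(C)(C)[C@@H:6]1[N:7]=[N:2][C:9](CC#N)=[CH:1]1`

`[CH2:6]=[N+:7]=[N-:2].N#CC[C:9]#[CH:1]>>N#CC[C:9]1=[CH:1][CH2:6][N:7]=[N:2]1`

One class holds both reactions shown: taken from left to right as drawn, either one is a 1,3-dipolar cycloaddition of a diazo compound to an alkyne.

Both reactions start from one and the same terminal alkyne, with the triple bond between C1 and C9, a hydrogen on C1 and a cyanomethyl group on C9. Beside it on the left-hand side stands a diazo compound, the chain C6, N7, N2, with a positive formal charge on N7 and a negative one on N2. The right-hand side of each reaction is a single neutral molecule holding a ring of five atoms: C6, N7, N2, C9 and C1. That molecule has two bonds that the left-hand side lacks: C6-C1 forms and N2-C9 forms, and these two close the ring. No link between two atoms is gone. C6-N7 is drawn double on the left and single on the right, and C1-C9 is drawn triple on the left and double on the right. The one change from member to member is on C6. In the tert-butyl member, C6 carries a tert-butyl group and one hydrogen; in the hydrogen member, a second hydrogen stands in place of that tert-butyl group. On both sides of the reaction the changed group sits directly on C6, one of the atoms whose bonds change.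

Reaction energies are ranked with their signs, the more negative being the lower, and not ranked at 1.0 kcal/mol or less apart; the four numbers rest on the structures optimised at B3LYP-D3(BJ)/def2-SVP, on which the harmonic frequencies are computed at the same level; only the kind of energy changes; level and medium stay B3LYP-D3(BJ)/def2-SVP and the gas phase; right-hand side less left-hand side, taken between the separate, relaxed molecules of the two sides: that is either member's reaction energy; in the zero-point-corrected energy each molecule's electronic energy is raised by the zero-point energy of its harmonic vibrations.

Taken in electronic energy, the reaction energy is -61.1 kcal/mol in the tert-butyl member's case and -58.7 kcal/mol in the hydrogen member's; the two differ by 2.4 kcal/mol, with the tert-butyl member the lower.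

In the zero-point-corrected energy, -56.3 kcal/mol is computed as the reaction energy of the tert-butyl member, -53.3 kcal/mol as that of the hydrogen member, so that the tert-butyl member lies 3.0 kcal/mol lower.

Subtracting the tert-butyl member's reaction energy from the hydrogen member's gives the energy of a formal exchange: the hydrogen member's reaction forwards, the tert-butyl member's backwards.

The shifts from electronic energy to the zero-point-corrected energy are +4.8 kcal/mol (the tert-butyl member) and +5.4 kcal/mol (the hydrogen member); with its sign, the difference is +2.4 kcal/mol before and +3.0 kcal/mol after the change, 0.6 kcal/mol apart.

The count for this class covers 329 pairs built from 315 reactions: by size, reaction energies shift by 4.7 kcal/mol in the median and differences change by 0.2 kcal/mol; eight in ten differences change by no more than 0.5 kcal/mol; a lower member is named in electronic energy in 261 pairs; in the zero-point-corrected energy that member stays lower in 257, gives way in none, and the call is too close in 4; that count includes this pair.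

For one more pair from the class, the difference in the zero-point-corrected energy can be put equal to the one in electronic energy, a rule that is off by 0.5 kcal/mol or less eight times out of ten; the ranking is kept in 257 of 261 ranked pairs; single reaction energies are shifted at least twice as much, 4.7 kcal/mol against 0.2 kcal/mol in the median; the accuracy of the harmonic treatment is not what these counts test.

The rule, applied to this pair, misses by 0.6 kcal/mol, outside the 0.5 kcal/mol allowed; the ranking is the same both times: the tert-butyl member lies lower in electronic energy and in the zero-point-corrected energy.

How often such an estimate holds was counted on some computed cases of the class; for further cases it may hold less often.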